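Student: Which bonds change in this reaction, and what can I carry from its barrier to a further step?

Tutor: Start from the drawing: `[CH:9]#[N+:7][CH2-:2].C[Si](C)(C)CC[C:4]#[CH:6]>>C[Si](C)(C)CC[C:4]1=[CH:6][CH:9]=[N:7][CH2:2]1`.

As drawn, from left to right, this step is a 1,3-dipolar cycloaddition of a nitrile ylide to an alkyne.

Look at what sits on the reacting atoms. In the ylide `[CH:9]#[N+:7][CH2-:2]`, N7 bears the formal positive charge and stands between C9 and C2. C9 carries one hydrogen; C2 carries two hydrogens and the formal negative charge. The alkyne `[CH:6]#[C:4]CC[Si](C)(C)C` is terminal: C6 carries one hydrogen, and C4 carries a two-carbon chain that ends in a trimethylsilyl group. Two bonds form, C9-C6 and C2-C4. C4-C6, drawn triple in the alkyne, is drawn double in the product `C[Si](C)(C)CC[C:4]1=[CH:6][CH:9]=[N:7][CH2:2]1`. The carbon-nitrogen triple bond of the ylide is drawn there as a double bond. The product is a neutral five-membered ring of C2, C4, C6, C9 and N7.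

No structure was relaxed in a solvent model: each such model acts on the gas-phase geometries as they are; every barrier is taken from the separated molecules; one level serves throughout, B3LYP-D3(BJ)/def2-SVP, and the energies are electronic.

For this step a barrier of 8.0 kcal/mol in the gas phase stands beside one of 10.3 kcal/mol in a conductor-like polarizable continuum model of acetonitrile; the shift with the change of medium is +2.3 kcal/mol.

Across the 305 steps counted in this class, the shift of the barrier has +1.8 kcal/mol as its median and +1.1 kcal/mol to +2.6 kcal/mol as the span of eight in ten; this step, itself counted, lies within that span.

When a further step of the class is taken up, the barrier in the conductor-like model of acetonitrile is estimated as the one in the gas phase plus 1.8 kcal/mol; that estimate has a margin of 0.8 kcal/mol, the farthest that the span runs from its median; the margin tells how well the one medium's barrier can stand in for the other's, nothing on the continuum model's accuracy.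

Carried out on this step, the rule gives 8.0 kcal/mol plus 1.8 kcal/mol, that is 9.8 kcal/mol; the calculation in the conductor-like model of acetonitrile gives 10.3 kcal/mol, a distance of 0.5 kcal/mol, inside the margin; the barrier in the gas phase, left as it is, lies 2.3 kcal/mol from the value computed in the conductor-like model of acetonitrile.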